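`C/[N:2]=[N+:6](\C)[N-:3]c1ccc(F)cc1.Br[C:5]#[CH:9]`

What does exchanging the 4-fluorophenyl group on N3 for a trifluoroacetyl group do to the barrier of this ring closure, and to its transition state?

The 4-fluorophenyl member is drawn as `C/[N:2]=[N+:6](\C)[N-:3]c1ccc(F)cc1.Br[C:5]#[CH:9]>>C[N:2]1[N:6](C)[N:3](c2ccc(F)cc2)[C:5](Br)=[CH:9]1`. N2 and N6 each carry a methyl group, N6 carries the formal positive charge and N3 the formal negative charge, while C5 of the alkyne carries bromine and C9 carries hydrogen. In the other member the dipole is `C/[N:2]=[N+:6](\C)[N-:3]C(=O)C(F)(F)F`, and the alkyne is the same. The one change thus sits directly on N3, an atom that takes a new bond. N3-C5 forms, N2-C9 forms, and the two close a five-membered ring.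

The forecaster reasoned that the negative charge on N3 would spread only modestly into the 4-fluorophenyl ring. It expected the para fluorine to exert a mild pull and the dipole to stay comparatively electron-rich. That N3 should then be a good nucleophile. The forecaster expected the trifluoroacetyl carbonyl to draw the lone-pair density of N3 towards itself. The trifluoromethyl group behind it would strengthen that pull. This should stabilise the starting dipole and make N3 a much poorer nucleophile. The forecaster also argued that the conjugation would have to be largely given up as N3 bound C5. It concluded that the 4-fluorophenyl member would have the lower barrier, by a clear gap.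

Barriers are counted from the separated molecules; unless something else is named they are given in electronic energy, in the gas phase, at ωB97M-V/def2-TZVP//B3LYP-D3(BJ)/def2-SVP. The blind forecast that the 4-fluorophenyl member would have the lower barrier does not hold: the barrier in electronic energy above the separated molecules at ωB97M-V/def2-TZVP//B3LYP-D3(BJ)/def2-SVP in the gas phase for the 4-fluorophenyl member, 15.3 kcal/mol, is higher than that for the trifluoroacetyl member, 13.6 kcal/mol. On the size of the gap, the blind forecast of 5.0 kcal/mol for the gap by which the 4-fluorophenyl member would lie below the other, both barriers taken in electronic energy above the separated molecules at ωB97M-V/def2-TZVP//B3LYP-D3(BJ)/def2-SVP in the gas phase, came out 6.7 kcal/mol too large. In the calculation, the barrier in electronic energy above the separated molecules at ωB97M-V/def2-TZVP//B3LYP-D3(BJ)/def2-SVP in the gas phase of the 4-fluorophenyl member lies 1.7 kcal/mol above that of the trifluoroacetyl member.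

The group stands on N3. The next bond to ask about is N3-C5. At the saddle point, N3-C5 at the transition state of the trifluoroacetyl member, 2.28 Å, is shorter than that bond at the transition state of the 4-fluorophenyl member, 2.33 Å. Then comes the other new bond, where N2-C9 at the transition state of the trifluoroacetyl member, 2.10 Å, is longer than that bond at the transition state of the 4-fluorophenyl member, 2.03 Å. Within one member, N2-C9 at the transition state of the 4-fluorophenyl member, 2.03 Å, is shorter than N3-C5, 2.33 Å. Within the other, N2-C9 at the transition state of the trifluoroacetyl member, 2.10 Å, is shorter than N3-C5, 2.28 Å.

The bond orders are of Wiberg's kind, in the IAO basis, at B3LYP-D3(BJ)/def2-SVP. On the progress of the two new bonds, the two members are about the same in the share of its change in bond order that N2-C9 has made and the share of its change in bond order that N3-C5 has made, all at the transition state. The transition state is early in both members.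

Now the end of the step: the reaction energy in electronic energy between the separate, relaxed molecules of the two sides at ωB97M-V/def2-TZVP//B3LYP-D3(BJ)/def2-SVP in the gas phase for the 4-fluorophenyl member, -59.1 kcal/mol, is higher than that for the trifluoroacetyl member, -62.8 kcal/mol. Back at the barriers, the barrier in electronic energy above the separated molecules at B3LYP-D3(BJ)/def2-SVP in the gas phase for the 4-fluorophenyl member, 11.2 kcal/mol, is higher than that for the trifluoroacetyl member, 7.8 kcal/mol.

And the N2-C9 distance at the transition state, how does it go with the barrier?

In this pair the lower barrier in electronic energy above the separated molecules at ωB97M-V/def2-TZVP//B3LYP-D3(BJ)/def2-SVP in the gas phase goes with the longer N2-C9 distance at the transition state.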